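`C[CH:6]([C:4]#N)[CH:8](N)[CH:5]=O`

Two single bonds, C8-C5 and C6-C4, break in this step, and one new bond, C5-C4, forms. The reactant `C[CH:6]([C:4]#N)[CH:8](N)[CH:5]=O` is an open chain. In it C6 bears a methyl group and the cyano carbon C4, while its neighbour C8 bears an amino group and the aldehyde carbon C5. When the cyano group leaves C6 and the aldehyde group leaves C8, the two departing carbons join each other and give `N#[C:4][CH:5]=O`. The carbons left in the chain keep their methyl and amino groups, and C8-C6 rises to a double bond, so that the other fragment is `C/[CH:6]=[CH:8]\N`. The four atoms C4, C6, C8 and C5 are all involved in the change, and at the saddle point the reacting atoms form a ring of four atoms. One molecule becomes two, and three carbon-carbon bonds of the reactant are altered in the same step.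

How high is the barrier for such an exchange of bonds, and how does the reaction energy between the two ends of the path come out? How does each of these numbers depend on the level at which the energy is evaluated? The saddle point and the minima on both sides were optimised at B3LYP-D3(BJ)/def2-SVP, and every other level is a single point on those geometries. For the energies, barriers are counted from the minimum at the reactant end of the path; unless something else is named they are given in electronic energy, in the gas phase, at B3LYP-D3(BJ)/def2-SVP. For the climb to the saddle point the calculation finds a 75.7 kcal/mol barrier in electronic energy above the minimum at the reactant end of the path at B3LYP-D3(BJ)/def2-SVP in the gas phase. The two fragments are reached with a reaction energy in electronic energy between the minima at the two ends of the path at B3LYP-D3(BJ)/def2-SVP in the gas phase that comes to 21.7 kcal/mol.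

The nearest other level keeps everything but the dispersion term, and it yields a 76.2 kcal/mol barrier in electronic energy above the minimum at the reactant end of the path at B3LYP/def2-SVP//B3LYP-D3(BJ)/def2-SVP in the gas phase. As for the correction itself, at B3LYP-D3(BJ)/def2-SVP, in electronic energy, the D3(BJ) dispersion term moves the barrier, counted from the minimum at the reactant end of the path, by 0.5 kcal/mol, which counts as about the same. The reaction energy of this level appears as a reaction energy in electronic energy between the minima at the two ends of the path at B3LYP/def2-SVP//B3LYP-D3(BJ)/def2-SVP in the gas phase that comes to 21.8 kcal/mol.

Next comes M06-2X/def2-TZVP, with a 79.4 kcal/mol barrier in electronic energy above the minimum at the reactant end of the path at M06-2X/def2-TZVP//B3LYP-D3(BJ)/def2-SVP in the gas phase. Against the geometry's own level, in electronic energy in the gas phase, the change from B3LYP-D3(BJ)/def2-SVP to M06-2X/def2-TZVP//B3LYP-D3(BJ)/def2-SVP raises the barrier, counted from the minimum at the reactant end of the path, by 3.7 kcal/mol. The fragmentation has here a reaction energy in electronic energy between the minima at the two ends of the path at M06-2X/def2-TZVP//B3LYP-D3(BJ)/def2-SVP in the gas phase that comes to 25.6 kcal/mol.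

The remaining level is ωB97M-V/def2-TZVP, for which the computed values are a 79.3 kcal/mol barrier in electronic energy above the minimum at the reactant end of the path at ωB97M-V/def2-TZVP//B3LYP-D3(BJ)/def2-SVP in the gas phase and a reaction energy in electronic energy between the minima at the two ends of the path at ωB97M-V/def2-TZVP//B3LYP-D3(BJ)/def2-SVP in the gas phase that comes to 26.7 kcal/mol. Set against the starting level, in electronic energy in the gas phase, the change from B3LYP-D3(BJ)/def2-SVP to ωB97M-V/def2-TZVP//B3LYP-D3(BJ)/def2-SVP raises the barrier, counted from the minimum at the reactant end of the path, by 3.6 kcal/mol.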